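`FC(F)(F)[C:6](=[NH:5])[O:2][CH2:3]/[CH:7]=[CH:9]\F`

A trifluoromethyl group sits on C6, the carbon that carries both N5 and O2, and a fluorine sits on C9, the terminal carbon of the C7-C9 double bond; C3 is a methylene group between O2 and C7. N5 is an imine nitrogen with one hydrogen, double-bonded to C6, and O2 is joined to C6 by a single bond. The reaction as drawn is `FC(F)(F)[C:6](=[NH:5])[O:2][CH2:3]/[CH:7]=[CH:9]\F>>FC(F)(F)[C:6]([NH:5][C@H:9](F)[CH:7]=[CH2:3])=[O:2]`. The step drawn here, read from left to right, is a [3,3]-sigmatropic rearrangement of an allylic imidate to an amide (the Overman type). N5-C9 forms and O2-C3 breaks; in the same step C6-O2 rises to a double bond, N5-C6 drops to a single bond, C3-C7 rises to a double bond and C7-C9 drops to a single bond. In the drawn product O2 stays on C6 as a carbonyl oxygen, N5 links C6 to C9, and C9 keeps its fluorine, with C7 and C3 as a terminal vinyl group.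

From these structures one would expect one concerted shift through a single transition state, with no intermediate on the path. The forecaster reasoned that the trifluoromethyl group would pull electron density from C6 and so weaken O2-C3. The fluorine on C9 should make that carbon a reluctant partner for N5, so N5-C9 should trail O2-C3 along the path. The forecaster judged that the pull on C6 would lower the barrier, and that the fluorinated terminus would raise it again. Amide formation should also release much energy, and the transition state should then sit early.

Here the level is B3LYP-D3(BJ)/def2-SVP in the gas phase, energies are told in electronic energy and a barrier is measured from the minimum at the reactant end of the path, save where something else is named. This step's numbers are for its chair transition state. By bond order is meant the Wiberg bond order in the IAO basis, by charge the IAO charge. For N5-C9 and O2-C3 on the climb, once 24% of the stretch of the path in which the bonds change lies behind, the electronic energy at B3LYP-D3(BJ)/def2-SVP in the gas phase has come to 27.1 kcal/mol above the minimum at the reactant end of the path; N5-C9 measures 2.37 Å (bond order 0.12), O2-C3 measures 1.78 Å (0.62). Where does the transition state lie? The transition state comes at 44% of the stretch of the path in which the bonds change. How high is the barrier? The calculation gives a barrier of 36.4 kcal/mol in electronic energy above the minimum at the reactant end of the path at ωB97M-V/def2-TZVP//B3LYP-D3(BJ)/def2-SVP in the gas phase. Along the path itself stands a barrier of 31.7 kcal/mol in electronic energy above the minimum at the reactant end of the path at B3LYP-D3(BJ)/def2-SVP in the gas phase. The blind forecast of 28.0 kcal/mol for the barrier in electronic energy above the minimum at the reactant end of the path at B3LYP-D3(BJ)/def2-SVP in the gas phase came out 3.7 kcal/mol too low. For the place of the transition state, the blind forecast that the transition state would be early does not hold: at the transition state the two forming and breaking bonds stand, on average, at 45% of their change in bond order; under 40% counts as early and over 60% as late, so it is central; the per cent of the stretch measures something else, the place on the way. Do N5-C9 and O2-C3 change together or one after the other? The blind forecast that O2-C3 would change before N5-C9 along the path holds: along the path O2-C3 changes before N5-C9. O2-C3 has made half of its change by 37% of the stretch of the path in which the bonds change, and N5-C9 has made half of its change by 60% of that stretch. Concerning the overall course, the blind forecast that the path would run in one stage holds: the path has a single stage. On the other side of the saddle point, for N5-C9 and O2-C3, once 99% of the stretch of the path in which the bonds change lies behind, the electronic energy at B3LYP-D3(BJ)/def2-SVP in the gas phase has come to 4.0 kcal/mol above the minimum at the reactant end of the path; N5-C9 measures 1.55 Å (bond order 0.92), O2-C3 measures 2.41 Å (0.03). At 99% of that stretch the path is not yet at its end: the energy there lies 22.5 kcal/mol above the minimum at the product end of the path. The step has a reaction energy of -18.5 kcal/mol in electronic energy between the minima at the two ends of the path at B3LYP-D3(BJ)/def2-SVP in the gas phase.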